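Notes to self on one pair of partners, `[CH:8]#[N+:1][NH-:2]` and `CCO[C:7](C)=[CH2:5]`. Start with what sits where. In the three-atom molecule, C8 carries one hydrogen and a triple bond to N1. N1 has the formal positive charge. N2 at the far end carries one hydrogen and the formal negative charge. Each end of this molecule has nothing on it beyond that one hydrogen. In the alkene, C7 bears the ethoxy group and a methyl group, and it has no hydrogen at all. C5 at the other end of the double bond is a bare methylene with two hydrogens. So the reacting ends are C8 and N2 on one side, C5 and C7 on the other.

The fork is a matter of which end meets which. Each way, two bonds form and a ring of five atoms closes, made of C8, N1, N2, C5 and C7. In the same step C7-C5 drops to a single bond and C8-N1 drops to a double bond. On the path named substituted carbon at carbon, `[CH:8]#[N+:1][NH-:2].CCO[C:7](C)=[CH2:5]>>CCO[C@@:7]1(C)[CH:8]=[N:1][NH:2][CH2:5]1`, the new bonds are C8-C7 and N2-C5. Its product `CCO[C@@:7]1(C)[CH:8]=[N:1][NH:2][CH2:5]1` has C7, with the ethoxy and methyl groups, joined to C8 and C5, and N2 sits next to the methylene. On the path named substituted carbon at nitrogen, `[CH:8]#[N+:1][NH-:2].CCO[C:7](C)=[CH2:5]>>CCO[C@@:7]1(C)[NH:2][N:1]=[CH:8][CH2:5]1`, the new bonds are C8-C5 and N2-C7. Its product `CCO[C@:7]1(C)[CH2:5][CH:8]=[N:1][NH:2]1` has C7 joined to N2 and C5, and C5 now links C7 to C8. Same atoms, same formula, two different rings.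

From the structures alone, the forecaster reasoned that the ethoxy oxygen would donate into the double bond. The forecaster expected that the filled orbital of the alkene would then carry its large coefficient on C5. The forecaster thought that the empty orbital of the three-atom molecule would be concentrated on C8. Matching large with large should then pair C8 with C5 and N2 with C7. The forecaster expected that the substituted carbon at nitrogen path would have the clearly lower barrier, and it guessed a definite size for the gap between the two barriers.

The level is ωB97M-V/def2-TZVP//B3LYP-D3(BJ)/def2-SVP in the gas phase and the energies are given in electronic energy, unless something else is named; a barrier is counted from the separated molecules. On the ordering of the two barriers, the blind forecast that the substituted carbon at nitrogen path would have the lower barrier holds: the barrier in electronic energy above the separated molecules at ωB97M-V/def2-TZVP//B3LYP-D3(BJ)/def2-SVP in the gas phase on the substituted carbon at carbon path, 15.9 kcal/mol, is higher than that on the substituted carbon at nitrogen path, 10.1 kcal/mol. The blind forecast of 4.0 kcal/mol for the gap by which the substituted carbon at nitrogen path would lie below the other, both barriers taken in electronic energy above the separated molecules at ωB97M-V/def2-TZVP//B3LYP-D3(BJ)/def2-SVP in the gas phase, came out 1.8 kcal/mol too small, which counts as a hit.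

In the calculation, the barrier in electronic energy above the separated molecules at ωB97M-V/def2-TZVP//B3LYP-D3(BJ)/def2-SVP in the gas phase of the substituted carbon at nitrogen path lies 5.8 kcal/mol below that of the substituted carbon at carbon path, and the substituted carbon at nitrogen path is favoured over the substituted carbon at carbon path, of the paths computed. For a second reading, the barrier in electronic energy above the separated molecules at B3LYP-D3(BJ)/def2-SVP in the gas phase on the substituted carbon at nitrogen path, 6.0 kcal/mol, is lower than that on the substituted carbon at carbon path, 11.6 kcal/mol. Beyond the saddle points lie the two rings. For the products, the reaction energy in electronic energy between the separate, relaxed molecules of the two sides at ωB97M-V/def2-TZVP//B3LYP-D3(BJ)/def2-SVP in the gas phase on the substituted carbon at carbon path, -61.3 kcal/mol, is higher than that on the substituted carbon at nitrogen path, -68.0 kcal/mol.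

Those are heights. What differs in the structures at the two transition states? Bond orders are Wiberg bond orders in the IAO basis and charges are IAO charges, at B3LYP-D3(BJ)/def2-SVP. On both paths the reacting atoms form a ring of five atoms at the transition state. As for the position along the path, the transition state is early in both paths.

How far have the forming bonds come? The mean share of their change in bond order that the two forming bonds have made at the transition state of the substituted carbon at nitrogen path, 21%, is smaller than that at the transition state of the substituted carbon at carbon path, 29%. And how evenly do the two bonds of a pair share that change? The synchronicity at the transition state of the substituted carbon at carbon path, 0.93, is larger than that at the transition state of the substituted carbon at nitrogen path, 0.57. Looking at the bonds one by one, at the transition state of the substituted carbon at nitrogen path, C8-C5 is further along than N2-C7.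

Charges next, beginning with the carbon end of the three-atom molecule. The charge on C8 at the transition state of the substituted carbon at nitrogen path, -0.17 e, is more negative than that at the transition state of the substituted carbon at carbon path, -0.14 e. Now the two alkene carbons. The calculation places a charge of 0.20 e on C7 at the transition state of the substituted carbon at carbon path beside a charge of -0.35 e on C5. The other path shows a charge of 0.26 e on C7 at the transition state of the substituted carbon at nitrogen path beside a charge of -0.39 e on C5.

That leaves N2. The charge on N2 at the transition state of the substituted carbon at nitrogen path, -0.43 e, is more negative than that at the transition state of the substituted carbon at carbon path, -0.36 e. Does the charge on N2 go along with the barrier here?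

In this pair the lower barrier in electronic energy above the separated molecules at ωB97M-V/def2-TZVP//B3LYP-D3(BJ)/def2-SVP in the gas phase goes with the more negative charge on N2 at the transition state.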